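Question: for the ring closure `C/[N+:4]([CH2-:1])=[CH:7]\c1ccccc1.CC(=O)[C:3]#[CH:8]>>CC(=O)[C:3]1=[CH:8][C@H:7](c2ccccc2)[N:4](C)[CH2:1]1`, how high is the barrier, how long are the two new bonds at the saddle point, and where along the path does that saddle point lie?

The forecaster could see the drawn structures, the list of bonds that change, the level of theory and the medium; no energy, no length and no bond order of the calculation was open to it. To name the two molecules: partner A is `[CH2-:1]/[N+:4](C)=[CH:7]/c1ccccc1`, which bears C1, N4 and C7, and partner B is `[CH:8]#[C:3]C(C)=O`, which bears C3 and C8. In the drawing, C1 is a methylene end with the formal negative charge, N4 carries a methyl group and the formal positive charge, and C7 carries the phenyl ring. In the other molecule C8 is the terminal carbon of the triple bond and C3 bears the acetyl group. C7-C8 forms and C1-C3 forms, so a ring of five atoms closes, made of C1, N4, C7, C8 and C3.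

The forecaster reasoned that the ylide would have a high-lying occupied orbital and that the acetyl group would make the alkyne a ready taker of electrons. From this it expected a barrier well under that of an unactivated cycloaddition. The forecaster argued that two pi bonds would be traded for two sigma bonds and a neutral ring, so that much energy should be released. The saddle point was therefore expected to be early, with both new bonds still long. To the forecaster C8 was the electrophilic end of the alkyne, and it judged that C3 would be the deactivated, substituted end. It expected C7-C8 to be the shorter of the two contacts, and it thought that C1 would have to approach past the acetyl group. For the free energy, the forecaster assumed that bringing two molecules together would add an entropic cost to its estimate of the electronic barrier.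

Now the calculation, beginning with the geometry. The reacting atoms form a ring of five atoms at the saddle point, which has a single imaginary frequency of 214i cm-1. The optimised structure has C7-C8 at 2.35 Å at the transition state. On this distance, the forecast of 2.25 Å for C7-C8 was 0.10 Å too short, which counts as a hit. The second contact is found as C1-C3 at 2.67 Å. The forecast of 2.45 Å for C1-C3 was 0.22 Å too short.

How far have the bonds come? A word on terms: by bond order is meant the Wiberg bond order in the IAO basis, by charge the IAO charge, at B3LYP-D3(BJ)/def2-SVP. By this count C7-C8 has covered 19% of the way to its product bond order at the transition state, and C1-C3 has covered 8% of the way to its product bond order. Over both, the two forming bonds have made 14% of their change in bond order on average. As to the place of the saddle point on the path, the blind forecast that the transition state would be early holds: this is an early transition state. The flow of charge between the molecules is also computed: partner A has given up 0.26 e of charge at the transition state.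

Next the orbitals of the separate molecules: the gap from the HOMO of partner A to the LUMO of partner B at B3LYP-D3(BJ)/def2-SVP, 2.5 eV, is smaller than the gap from the HOMO of partner B to the LUMO of partner A at B3LYP-D3(BJ)/def2-SVP, 6.3 eV.

The energies remain, and their convention comes before them: barriers are counted from the separated molecules; unless something else is named they are given in free energy (low modes after Grimme, 1 atm), in the gas phase, at ωB97M-V/def2-TZVP//B3LYP-D3(BJ)/def2-SVP. The split of the electronic barrier runs as follows: the 4.7 kcal/mol of electronic energy to distort partner A, the 4.9 kcal/mol of electronic energy to distort partner B and the electronic interaction energy of -20.5 kcal/mol between them add up to the barrier of -10.9 kcal/mol in electronic energy above the separated molecules at B3LYP-D3(BJ)/def2-SVP in the gas phase. For the whole reaction the calculation gives a reaction energy in free energy (low modes after Grimme, 1 atm) between the separate, relaxed molecules of the two sides at ωB97M-V/def2-TZVP//B3LYP-D3(BJ)/def2-SVP in the gas phase that comes to -75.5 kcal/mol. The climb to the saddle point comes out as a 6.9 kcal/mol barrier in free energy (low modes after Grimme, 1 atm) above the separated molecules at ωB97M-V/def2-TZVP//B3LYP-D3(BJ)/def2-SVP in the gas phase. Against this value, the blind forecast of 15.0 kcal/mol for the barrier in free energy (low modes after Grimme, 1 atm) above the separated molecules at ωB97M-V/def2-TZVP//B3LYP-D3(BJ)/def2-SVP in the gas phase was 8.1 kcal/mol too high.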